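`COC(=O)C[N+:5](=[CH2:7])[O-:2].C/[CH:4]=[CH:8]/C=O>>COC(=O)C[N:5]1[CH2:7][C@@H:4](C)[C@H:8](C=O)[O:2]1`

`C1CC1[N+:5](=[CH2:7])[O-:2].C/[CH:4]=[CH:8]/C=O>>C[C@H:4]1[CH2:7][N:5](C2CC2)[O:2][C@@H:8]1C=O`

The two reactions drawn here belong to one class: read from left to right, each is a 1,3-dipolar cycloaddition of a nitrone to an alkene.

One thing differs between the two drawings: the group on N5. In the (methoxycarbonyl)methyl member it is a methylene carbon carrying a methyl ester; in the cyclopropyl member it is a three-membered carbon ring, bonded to N5 through one of its ring carbons. Each member starts from a nitrone: C7 is a methylene end double-bonded to N5, N5 bears a formal plus charge, and O2, bonded to N5, bears a formal minus charge. The partner is the same in both, a trans alkene with a methyl group on C4 and a formyl group on C8. Two bonds form in each member: C7-C4 forms and O2-C8 forms. C7-N5 drops to a single bond, and C4-C8 drops to a single bond. Nothing breaks as drawn. Note for later: the changed group sits directly on N5, the middle atom of the nitrone. N5 takes on no new bond, while its neighbours C7 and O2 each do. Each product is a neutral isoxazolidine, a ring of five atoms running N5, C7, C4, C8, O2, with the methyl group on C4, the formyl group on C8 and the changed group on N5.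

Both kinds of energy rest on the geometries computed at B3LYP-D3(BJ)/def2-SVP, and the harmonic frequencies are computed there too; either member's barrier starts from the separated molecules; no lower barrier is named where the two lie within 1.0 kcal/mol; the level B3LYP-D3(BJ)/def2-SVP and the gas phase hold for every barrier here; for the free energies every molecule counts as an ideal gas at 1 atm and 298.15 K; the free energy, unlike the electronic energy, counts that two separate molecules give up free motion to reach one saddle point. Each member's transition state is the exo one; the endo paths are not compared here.

The (methoxycarbonyl)methyl member's barrier stands at 2.9 kcal/mol and the cyclopropyl member's at 4.0 kcal/mol in electronic energy, a gap of 1.1 kcal/mol with the (methoxycarbonyl)methyl member as the lower.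

The barriers in free energy are 17.6 kcal/mol for the (methoxycarbonyl)methyl member and 18.8 kcal/mol for the cyclopropyl member: the two lie 1.2 kcal/mol apart, and the (methoxycarbonyl)methyl member has the lower barrier.

Between electronic energy and free energy the two barriers move by +14.7 kcal/mol (the (methoxycarbonyl)methyl member) and +14.8 kcal/mol (the cyclopropyl member); taken as the cyclopropyl member's barrier less the (methoxycarbonyl)methyl member's, the gap is +1.1 kcal/mol in electronic energy and +1.2 kcal/mol in free energy, a move of 0.1 kcal/mol.

Over 161 counted pairs, made of 208 reactions of this class, a single barrier moves by a median of 14.5 kcal/mol, the gap of a pair by a median of 0.5 kcal/mol, signs left aside; eight of ten gaps keep within 0.8 kcal/mol; counted over the 97 pairs whose gap is called in electronic energy: the same order in free energy in 80, the other order in none, too close to call in 17; the count holds this pair too.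

With a further pair of the class in view, the gap in electronic energy stands for the gap in free energy, give or take 0.8 kcal/mol in eight cases of ten; the barriers themselves move at least twice as far: 14.5 kcal/mol in the median against 0.5 kcal/mol; none of these numbers says how accurate the harmonic treatment is.

Worked on this pair: a move of 0.1 kcal/mol, within the 0.8 kcal/mol that eight of ten keep; the pair's order holds: the (methoxycarbonyl)methyl member has the lower barrier in electronic energy and in free energy.

How often such an estimate holds was counted on some computed cases of the class; for further cases it may hold less often.

On the same geometries the more reliable ωB97M-V/def2-TZVP gives electronic barriers of 10.4 kcal/mol for the (methoxycarbonyl)methyl member and 11.0 kcal/mol for the cyclopropyl member.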